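In which orientation does `C=[N+]([O-])c1ccccc1` add across the double bond of `C=C(C#N)C#N`, and how high is the barrier of each orientation?

In the labelled nitrone, `c1ccc([N+:8](=[CH2:4])[O-:3])cc1`, the phenyl group sits on N8, which carries the formal positive charge. O3 is bonded to N8 and carries the formal negative charge, and C4 is a methylene end doubly bonded to N8. In the labelled alkene, `N#C[C:9](C#N)=[CH2:7]`, both cyano groups sit on C9, and C7 is a methylene end.

Two bonds must form, and the two ends of the nitrone can meet the two alkene carbons in two ways. The path named substituted carbon at oxygen is `c1ccc([N+:8](=[CH2:4])[O-:3])cc1.N#C[C:9](C#N)=[CH2:7]>>N#C[C:9]1(C#N)[O:3][N:8](c2ccccc2)[CH2:4][CH2:7]1`: C4-C7 and O3-C9 form, and the product is `N#CC1(C#N)CCN(c2ccccc2)O1`. The path named substituted carbon at carbon is `c1ccc([N+:8](=[CH2:4])[O-:3])cc1.N#C[C:9](C#N)=[CH2:7]>>N#C[C:9]1(C#N)[CH2:4][N:8](c2ccccc2)[O:3][CH2:7]1`: C4-C9 and O3-C7 form, and the product is `N#C[C:9]1(C#N)[CH2:7][O:3][N:8](c2ccccc2)[CH2:4]1`. On both paths C4-N8 and the C7-C9 double bond drop to single bonds.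

The forecaster reasoned that O3 would be the most nucleophilic end of the dipole. It expected the largest acceptor character at C7 because negative charge arriving on C9 should be delocalized by both cyano groups. The forecaster argued that O3 should bond to C7 while C4 should bond to C9. On the rival path the cyano groups would give the charge no such help, and O3 would have to approach a carbon already bearing two groups. The forecaster expected that the substituted carbon at carbon path would have the lower barrier. It judged that both effects would point the same way and that the gap would be kept in bounds by the reactivity of the alkene.

The level is ωB97M-V/def2-TZVP//B3LYP-D3(BJ)/def2-SVP in the gas phase and the energies are given in electronic energy, unless something else is named; a barrier is counted from the separated molecules. The blind forecast that the substituted carbon at carbon path would have the lower barrier holds: the barrier in electronic energy above the separated molecules at ωB97M-V/def2-TZVP//B3LYP-D3(BJ)/def2-SVP in the gas phase on the substituted carbon at carbon path, -2.0 kcal/mol, is lower than that on the substituted carbon at oxygen path, 1.5 kcal/mol. On the size of the gap, the blind forecast of 4.0 kcal/mol for the gap by which the substituted carbon at carbon path would lie below the other, both barriers taken in electronic energy above the separated molecules at ωB97M-V/def2-TZVP//B3LYP-D3(BJ)/def2-SVP in the gas phase, came out 0.5 kcal/mol too large, which counts as a hit.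

Now each path goes to its transition state, where the reacting atoms form a ring of five atoms. The optimised structure on the substituted carbon at oxygen path has C4-C7 at 2.08 Å and O3-C9 at 2.47 Å at the transition state of the substituted carbon at oxygen path. Bond orders are Wiberg bond orders in the IAO basis, at B3LYP-D3(BJ)/def2-SVP. Reading the two forming bonds by that measure, at the transition state of the substituted carbon at oxygen path, O3-C9 is less advanced than C4-C7. The rival saddle point joins the other pairs of atoms, and the calculation has C4-C9 at 2.45 Å and O3-C7 at 1.79 Å at the transition state of the substituted carbon at carbon path. Between its two forming bonds, at the transition state of the substituted carbon at carbon path, O3-C7 is further along than C4-C9.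

With both saddle points described, the verdict on the two orientations can be stated. The substituted carbon at carbon path is favoured over the substituted carbon at oxygen path, of the paths computed, and the barrier in electronic energy above the separated molecules at ωB97M-V/def2-TZVP//B3LYP-D3(BJ)/def2-SVP in the gas phase of the substituted carbon at oxygen path lies 3.5 kcal/mol above that of the substituted carbon at carbon path. That verdict belongs to the level named with the gap, and only some of the levels tried name the same winner.

What sets the two transition states apart? On the progress of the forming bonds, the mean share of their change in bond order that the two forming bonds have made at the transition state of the substituted carbon at oxygen path, 28%, is smaller than that at the transition state of the substituted carbon at carbon path, 38%. As for the balance between them, the synchronicity at the transition state of the substituted carbon at carbon path, 0.60, is larger than that at the transition state of the substituted carbon at oxygen path, 0.53. On the place of the saddle points along the path, the transition state is early in both paths. Turning to the two products, the reaction energy in electronic energy between the separate, relaxed molecules of the two sides at ωB97M-V/def2-TZVP//B3LYP-D3(BJ)/def2-SVP in the gas phase on the substituted carbon at oxygen path, -32.5 kcal/mol, is higher than that on the substituted carbon at carbon path, -34.5 kcal/mol. For comparison, the barrier in electronic energy above the separated molecules at B3LYP-D3(BJ)/def2-SVP in the gas phase on the substituted carbon at carbon path, -5.6 kcal/mol, and that on the substituted carbon at oxygen path, -5.9 kcal/mol, are about the same.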